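The ring of atoms in which the bonds change can be read off the reaction as drawn, `Cl/[CH:6]=[CH:7]\[CH:5]=[CH2:4].FC(F)[CH:1]=[O:8]>>FC(F)[C@H:1]1[CH2:4][CH:5]=[CH:7][C@@H:6](Cl)[O:8]1`: at the saddle point the reacting atoms form a ring of six, namely C4, C5, C7, C6, O8 and C1. As drawn, from left to right, this step is a hetero-Diels-Alder reaction of a diene with a heterodienophile. The diene `[CH2:4]=[CH:5]/[CH:7]=[CH:6]\Cl` has a methylene carbon, C4, at one end and the chlorine-bearing carbon, C6, at the other. Its partner `[O:8]=[CH:1]C(F)F` brings the carbonyl group C1-O8, and C1 carries the difluoromethyl group. Two bonds form: C4-C1 joins the methylene end to the carbonyl carbon, and C6-O8 joins the chlorine-bearing carbon to the oxygen. C1-O8, C4-C5 and C7-C6 each drop to a single bond, and C5-C7 rises to a double bond. In the product `FC(F)[C@H:1]1[CH2:4][CH:5]=[CH:7][C@@H:6](Cl)[O:8]1`, a six-membered ring as drawn contains O8, with chlorine on C6 and the difluoromethyl group on C1. The saddle point on this path is exo, with the difluoromethyl group as the reference group.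

The saddle point and the minima on both sides were optimised at B3LYP-D3(BJ)/def2-SVP, and each further level in this discussion is a single point on those geometries. How high does the saddle point stand at each level? What reaction energy goes with each barrier? How far apart do the levels place the barrier for this one saddle point? Energies are given in electronic energy at B3LYP-D3(BJ)/def2-SVP in the gas phase and a barrier is counted from the separated molecules, unless something else is named.

The geometry's own level assigns the saddle point a 19.7 kcal/mol barrier above the separated molecules, in electronic energy at B3LYP-D3(BJ)/def2-SVP in the gas phase. The same level assigns the step a reaction energy of -33.9 kcal/mol between the separate, relaxed molecules of the two sides, in electronic energy at B3LYP-D3(BJ)/def2-SVP in the gas phase.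

The next level bears the same name apart from the dispersion term and uses the same basis set. Its single point assigns the saddle point a 27.8 kcal/mol barrier above the separated molecules, in electronic energy at B3LYP/def2-SVP//B3LYP-D3(BJ)/def2-SVP in the gas phase. For the step as a whole it gives a reaction energy of -27.1 kcal/mol between the separate, relaxed molecules of the two sides, in electronic energy at B3LYP/def2-SVP//B3LYP-D3(BJ)/def2-SVP in the gas phase. The contribution of the dispersion term can now be stated on its own. At B3LYP-D3(BJ)/def2-SVP, in electronic energy, the D3(BJ) dispersion term lowers the barrier, counted from the separated molecules, by 8.1 kcal/mol.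

The last level carries another functional's name, and it keeps both the basis set and the dispersion term. Its single point assigns the saddle point an 18.2 kcal/mol barrier above the separated molecules, in electronic energy at PBE0-D3(BJ)/def2-SVP//B3LYP-D3(BJ)/def2-SVP in the gas phase. For the step as a whole it gives a reaction energy of -41.7 kcal/mol between the separate, relaxed molecules of the two sides, in electronic energy at PBE0-D3(BJ)/def2-SVP//B3LYP-D3(BJ)/def2-SVP in the gas phase. With B3LYP-D3(BJ)/def2-SVP as the reference, PBE0-D3(BJ)/def2-SVP//B3LYP-D3(BJ)/def2-SVP gives a barrier, counted from the separated molecules, that is 1.5 kcal/mol lower, in electronic energy in the gas phase.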